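At the reactant end of the path, the reaction stands as drawn, with every bond still as it is on the left: `CC(C)[O-:7].C[CH:9](C)[S+:8](C)C>>CC(C)[O:7][CH:9](C)C.C[S:8]C`.

As drawn, from left to right, this step is a bimolecular nucleophilic substitution at an onium salt by an anion.

On the left, O7 carries the negative charge and is bonded to one carbon, a secondary carbon bearing two methyl groups and a hydrogen. The onium salt has its positive charge on S8, which is bonded to three carbons: two methyl carbons and C9. C9 in turn carries two methyl groups of its own and one hydrogen. On the right, both formal charges are gone. O7 now links two carbons, its original one and C9, and the two isopropyl groups on it are alike as drawn. S8 has kept its two methyl groups and stands in a neutral sulfide.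

Reading the two sides against each other gives the changes. Two bonds are involved: O7-C9 forms, and C9-S8 breaks. Every other bond as drawn is present on both sides of the arrow.

Two conventions apply from here on. Unless the sentence names something else, read every energy as electronic energy at B3LYP-D3(BJ)/ma-def2-SVP (with p functions on hydrogen) in a conductor-like polarizable continuum model of acetonitrile and every barrier as measured from the complex of the two partners; the geometries were optimised in that medium too. The charges are IAO charges and the bond orders are of Wiberg's kind, in the IAO basis.

The two bonds to watch along the path are O7-C9 and C9-S8, and the atom they share is C9. 1% into the stretch of the path in which the bonds change, the electronic energy at B3LYP-D3(BJ)/ma-def2-SVP (with p functions on hydrogen) in a conductor-like polarizable continuum model of acetonitrile stands at 11.2 kcal/mol above the complex of the two partners; O7-C9 is 2.74 Å long (bond order 0.04), C9-S8 is 2.02 Å long (0.82).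

How high is the barrier on this path? The computed climb comes out as a barrier of 18.0 kcal/mol at B3LYP-D3(BJ)/ma-def2-SVP (with p functions on hydrogen) in a conductor-like polarizable continuum model of acetonitrile, in electronic energy, above the complex of the two partners. Beside it stands a barrier of 22.2 kcal/mol at ωB97M-V/def2-TZVP//B3LYP-D3(BJ)/ma-def2-SVP (with p functions on hydrogen) in a conductor-like polarizable continuum model of acetonitrile, in electronic energy, above the complex of the two partners.

Where on the path does the transition state lie? The transition state is reached at 33% of the stretch of the path in which the bonds change. Early or late is judged here by the bond orders: on average the two forming and breaking bonds have come 34% of their way at the transition state (early under 40%, late over 60%), which makes it early; the place on the way, in per cent of the stretch, is a second measure.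

Do the two bonds change together, or one after the other? Along the path C9-S8 changes before O7-C9. Along the path the bonds change in one stage.

Which of the two bonds has come further at the transition state? At the transition state, O7-C9 is less advanced than C9-S8.

At which place in the stretch is each bond midway through its change? C9-S8 reaches half of its change at 34% of the stretch of the path in which the bonds change, and O7-C9 reaches half of its change at 57% of that stretch.

The atoms to look at next are O7, C9 and S8. 50% into the stretch of the path in which the bonds change, the electronic energy at B3LYP-D3(BJ)/ma-def2-SVP (with p functions on hydrogen) in a conductor-like polarizable continuum model of acetonitrile stands at 15.4 kcal/mol above the complex of the two partners; O7-C9 is 2.21 Å long (bond order 0.40), C9-S8 is 2.52 Å long (0.28).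

From the point at 50% of that stretch the energy has 52.5 kcal/mol yet to fall to the minimum at the product end of the path. In the calculation the step as drawn has a -37.1 kcal/mol reaction energy at B3LYP-D3(BJ)/ma-def2-SVP (with p functions on hydrogen) in a conductor-like polarizable continuum model of acetonitrile, in electronic energy, between the minima at the two ends of the path.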